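`Clc1c(cc(CO/N=[CH:2]/[c:5]2n3ccsc3[n:6][c:9]2-[c:4]2[c:3]3[cH:1]cccc3cc[cH:8]2)cc1)Cl`

A: Start with the neighbours of the bond C9-C4 in this molecule: `Clc1c(cc(CO/N=[CH:2]/[c:5]2n3ccsc3[n:6][c:9]2-[c:4]2[c:3]3[cH:1]cccc3cc[cH:8]2)cc1)Cl`.

B: Next to the axis, N6 is bare, C5 bears an alkene or imine carbon, C8 bears a hydrogen and C3 belongs to a fused ring.

A: C9, C5 and N6 belong to an imidazole ring fused to a thiazole, and C5 is also bonded to the nitrogen shared by those two rings. The sulfur of the thiazole sits on the far side of that fused system, away from C9. C4, C3 and C8 belong to a naphthalene, with C3 as a fusion carbon.

B: And the hydrogens on the carbons that carry labels?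

A: H8 sits on C8, and H1 sits on the ring carbon bonded to C3. H2 sits on the carbon attached to C5, and from that carbon a chain runs through nitrogen and oxygen to a methylene group and a benzene ring bearing chlorines on two neighbouring carbons.

B: Where do the geometries and energies come from?

A: Both energies and geometries were taken from a neural network potential named OrbMol v2.

B: Start and end are drawn alike, and every bond stays in place. What motion are we following?

A: What happens here is the passage of two joined aromatic rings through one plane.

B: The drawing leaves several things open. Which atoms meet at the top?

A: At the top C5 faces C8 and N6 faces C3.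

B: And the other pairing of those four atoms?

A: The passage with C5 facing C3 was not computed.

B: How far do the two rings rotate on the way?

A: The twist of one ring against the other is about 50° at the outset, 7° at the top and about 55° at the finish. The dihedral angle C5-C9-C4-C3 is 171° at the top.

B: Which contacts appear along the two edges?

A: Where C5 passes C8, the nearest approach is H2···H8 at 1.88 Å. On the edge where N6 faces C3, the closest contact at the top is N6···H1 at 2.10 Å.

B: Do the bond and the angle beside it respond?

A: C9-C4 measures 1.49 Å at the top, against 1.47 Å at the outset and 1.48 Å at the finish. The angle C9-C4-C3 passes from 122° at the outset to 124° at the top and to 121° at the finish.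

B: What results was the model built to copy?

A: The potential stands in for ωB97M-V with def2-TZVPD.

B: And on what footing do the energies stand?

A: The zero is the starting minimum, in gas-phase electronic energy, unless noted.

B: The passage takes a barrier of 7.0 kcal/mol in electronic energy, with 8.5 kcal/mol as the free energy of activation at 298 K (low modes after Grimme).

A: The barrier rests on one starting conformer.

B: How do the two ends of the motion compare?

A: The end minus the start comes to 0.2 kcal/mol in electronic energy, and the two count as level. The free energy of the step at 298 K comes to 0.2 kcal/mol.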